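`C[C:9](=O)[O:5]/[CH:2]=[CH:8]\[C:4](c1cccc(F)c1)=[O:3]`

How high is the barrier when the acetyl group moves from one oxygen of this molecule to the other, and how much does that number depend on the level of theory?

Start with the drawing. The acetyl carbon C9 sits on O5, and O5 sits on C2. C2 carries a double bond to C8, C8 is joined to C4, and C4 bears the fluorinated phenyl ring and the carbonyl oxygen O3. Written out with labels, the step is `C[C:9](=O)[O:5]/[CH:2]=[CH:8]\[C:4](c1cccc(F)c1)=[O:3]>>C[C:9](=O)[O:3]/[C:4](c1cccc(F)c1)=[CH:8]\[CH:2]=[O:5]`.

Now read across the arrow. O3-C9 forms and O5-C9 breaks, so the acetyl group ends up on O3. C2-O5 rises to a double bond, and C4-C8 rises to a double bond as well. O3-C4 drops to a single bond, and C8-C2 drops to a single bond too.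

The step drawn here, read from left to right, is a 1,5-shift of an acyl group between the two oxygens of an enol ester of a 1,3-dicarbonyl compound.

The saddle point and the minima on both sides were optimised at B3LYP-D3(BJ)/def2-SVP, and every other level here is a single point on those geometries. That leaves two questions for each level. How high is the barrier, and what is the energy of the reaction? What follows is electronic energy at B3LYP-D3(BJ)/def2-SVP in the gas phase wherever nothing else is named, with each barrier counted from the reactant at its lowest located minimum.

For the acetyl group to pass from O5 to O3, the step has a 13.4 kcal/mol barrier in electronic energy above the reactant at its lowest located minimum at B3LYP-D3(BJ)/def2-SVP in the gas phase. Across the arrow, the calculation finds a reaction energy in electronic energy between the separate, relaxed molecules of the two sides at B3LYP-D3(BJ)/def2-SVP in the gas phase that comes to 1.3 kcal/mol.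

What does a second level make of these structures? Here the step has an 18.1 kcal/mol barrier in electronic energy above the reactant at its lowest located minimum at M06-2X/6-31G(d)//B3LYP-D3(BJ)/def2-SVP in the gas phase. The two sides of the arrow are separated by a reaction energy in electronic energy between the separate, relaxed molecules of the two sides at M06-2X/6-31G(d)//B3LYP-D3(BJ)/def2-SVP in the gas phase that comes to 2.1 kcal/mol. Set against the starting level, going from B3LYP-D3(BJ)/def2-SVP to M06-2X/6-31G(d)//B3LYP-D3(BJ)/def2-SVP, in electronic energy in the gas phase, raises the barrier, counted from the reactant at its lowest located minimum, by 4.6 kcal/mol.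

One more level remains, on the very same structures. The step now has a 16.4 kcal/mol barrier in electronic energy above the reactant at its lowest located minimum at ωB97M-V/def2-TZVP//B3LYP-D3(BJ)/def2-SVP in the gas phase. For the two sides of the arrow, the computed value is a reaction energy in electronic energy between the separate, relaxed molecules of the two sides at ωB97M-V/def2-TZVP//B3LYP-D3(BJ)/def2-SVP in the gas phase that comes to 2.6 kcal/mol. Set against the starting level once again, going from B3LYP-D3(BJ)/def2-SVP to ωB97M-V/def2-TZVP//B3LYP-D3(BJ)/def2-SVP, in electronic energy in the gas phase, raises the barrier, counted from the reactant at its lowest located minimum, by 2.9 kcal/mol.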